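In `Br[C:2](=[CH2:4])[CH:9]=[O:3].C[C:6](c1ccc(F)cc1)=[CH2:8]>>C[C@:6]1(c2ccc(F)cc2)[CH2:4][C:2](Br)=[CH:9][O:3][CH2:8]1`, C4-C6 and O3-C8 have to be made. Every atom pair bonded on the left stays bonded on the right, and what changes among those pairs is the drawn bond order: C4-C2 drops to a single bond, C9-O3 drops to a single bond and C6-C8 drops to a single bond, while C2-C9 rises to a double bond. On the left, O3 is the carbonyl oxygen of the aldehyde; on the right, it is a ring oxygen bonded to C9 and C8. C4 and C8 are methylene ends on the left, and each stays a methylene in the ring. The bromine stays on C2. C6 carries the methyl group and the fluorophenyl group on both sides of the arrow, and in the product its other two neighbours are C4 and C8. The new ring holds C6, C4, C2, C9, O3 and C8. The transition state of this path is exo, and its reacting atoms form a ring of six atoms. Endo and exo go by the alkene's methyl group here, and not by its aryl group.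

The step drawn here, read from left to right, is a hetero-Diels-Alder reaction of a heterodiene with an alkene.

How high does this saddle point stand above the two separated molecules? Does that number stay put when the energy of the same structures is evaluated by other methods? And where does the path end?

What follows is electronic energy at ωB97M-V/def2-TZVP on geometries from B3LYP-D3(BJ)/def2-SVP in the gas phase, with each barrier counted from the separated molecules, wherever nothing else is named. The calculation assigns this saddle point a 25.8 kcal/mol barrier above the separated molecules, in electronic energy at ωB97M-V/def2-TZVP//B3LYP-D3(BJ)/def2-SVP in the gas phase. That figure is one of several that the same saddle point carries. One set of structures, the saddle point and the minima on both sides as optimised at B3LYP-D3(BJ)/def2-SVP, gives a barrier in electronic energy above the separated molecules in the gas phase of 18.5 kcal/mol at B3LYP-D3(BJ)/def2-SVP, 30.1 kcal/mol at B3LYP/6-31G(d), 22.1 kcal/mol at M06-2X/6-31G(d) and 25.8 kcal/mol at ωB97M-V/def2-TZVP. Each of these figures can also be set against the method that supplied the geometries. From B3LYP-D3(BJ)/def2-SVP to B3LYP/6-31G(d)//B3LYP-D3(BJ)/def2-SVP the barrier, counted from the separated molecules, rises by 11.6 kcal/mol; both barriers are in electronic energy in the gas phase. In the same comparison, from B3LYP-D3(BJ)/def2-SVP to M06-2X/6-31G(d)//B3LYP-D3(BJ)/def2-SVP the barrier, counted from the separated molecules, rises by 3.6 kcal/mol; both barriers are in electronic energy in the gas phase.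

What remains is where the step leads, from the two starting molecules to the closed ring. The step shows a reaction energy of -20.0 kcal/mol between the minima at the two ends of the path, in electronic energy at B3LYP-D3(BJ)/def2-SVP in the gas phase. The step has a reaction energy of -23.2 kcal/mol between the minima at the two ends of the path, in electronic energy at ωB97M-V/def2-TZVP//B3LYP-D3(BJ)/def2-SVP in the gas phase.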